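The forecaster reasoned from one feature at the start: a six-membered ring that holds two double bonds and a saturated carbon bonded to sulfur. The step as drawn is `CO[C:1]1=[CH:3][C:5](C)(C)[S:6][CH:9]=[CH:4]1>>CO/[C:1]([CH:3]=[C:5](C)C)=[CH:4]/[CH:9]=[S:6]`. As drawn, from left to right, this step is a six-electron ring opening of a 2H-thiopyran, in which the bond from sulfur to the saturated ring carbon breaks, to an open-chain thiocarbonyl compound with a cis middle double bond.

The ring runs through C1, C3, C5, S6, C9 and C4. C1 carries the methoxy group, and C5 carries two methyl groups. In the drawing, S6-C5 breaks, while C5-C3, C1-C4 and S6-C9 each rise to a double bond, and C3-C1 and C4-C9 each drop to a single bond.

The forecaster pictured a single cyclic transition state, in which the sigma bond would stretch while the pi system delocalised over the six ring atoms. It expected the methoxy group on C1 to push electron density along the developing triene toward sulfur, and that push should lower the barrier somewhat. The forecaster judged a carbon-sulfur double bond a poor one to form compared with a carbon-oxygen double bond, so the opening should be somewhat uphill and the barrier should be correspondingly higher than for the oxygen analogue. In the forecaster's view the barrier would settle between these two effects. The forecaster reasoned that sulfur's long, soft bond would have to stretch a good deal to reach the transition state. It also reasoned that the electronic reorganisation would by then stand midway, and it concluded that the transition state would be central between the closed and open forms.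

Turning to the calculation, the path runs in one stage. The question now is how far S6-C5 has stretched at the saddle point. The optimised structures have an S6-C5 distance of 1.87 Å at the reactant end of the path and an S6-C5 distance of 2.61 Å at the transition state. The forecast of 2.35 Å for S6-C5 is 0.26 Å shorter than the calculated value.

How far have the bonds come at that point? Charges are IAO charges and bond orders are Wiberg bond orders in the IAO basis, at B3LYP-D3(BJ)/def2-SVP. The breaking bond has an S6-C5 bond order of 0.28 at the transition state, and S6-C5 stands at 71% of its change in bond order. Around the ring, the saddle point has a C5-C3 bond order of 1.48, an S6-C9 bond order of 1.51 and a C1-C4 bond order of 1.33. Beside these stand a C3-C1 bond order of 1.28 and a C4-C9 bond order of 1.43. The blind forecast that the transition state would be central does not hold: the saddle point is late.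

Next come the charges at the two ends of the breaking bond. S6 starts with a charge of 0.15 e on S6 at the reactant end of the path and reaches a charge of -0.11 e on S6 at the transition state. The same two points of the path give C5 a charge of 0.00 e on C5 at the reactant end of the path and a charge of 0.13 e on C5 at the transition state.

What remains is the energy of the step. Unless something else is named, an energy here is an electronic energy at PBE0-D3(BJ)/def2-TZVP on geometries from B3LYP-D3(BJ)/def2-SVP in the gas phase, and a barrier is counted from the reactant at its lowest located minimum. For the step as a whole, the calculation gives a reaction energy of 13.7 kcal/mol in electronic energy between the separate, relaxed molecules of the two sides at PBE0-D3(BJ)/def2-TZVP//B3LYP-D3(BJ)/def2-SVP in the gas phase. The climb to the saddle point comes out as a 23.7 kcal/mol barrier in electronic energy above the reactant at its lowest located minimum at PBE0-D3(BJ)/def2-TZVP//B3LYP-D3(BJ)/def2-SVP in the gas phase. The blind forecast of 26.0 kcal/mol for the barrier in electronic energy above the reactant at its lowest located minimum at PBE0-D3(BJ)/def2-TZVP//B3LYP-D3(BJ)/def2-SVP in the gas phase lies 2.3 kcal/mol over the calculated value.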